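`Br[C:9]#[N+:3][O-:8].CC1(C)CC(C)(C)[C:2]1=[S:5]`

Look at what sits on the reacting atoms. One partner has a bromine atom on C9. That carbon is triply bonded to N3, and N3 carries O8, with a formal plus charge on N3 and a formal minus charge on O8. So you have a straight chain of three heavy atoms, with C9 at one end and O8 at the other. The other partner has C2 doubly bonded to S5, and C2 belongs to a four-membered ring. Each of its two neighbours in that ring carries two methyl groups, and the remaining ring atom is a methylene carbon. Here is the reaction as drawn: `Br[C:9]#[N+:3][O-:8].CC1(C)CC(C)(C)[C:2]1=[S:5]>>CC1(C)CC(C)(C)[C:2]12[O:8][N:3]=[C:9](Br)[S:5]2`.

As drawn, from left to right, this step is a 1,3-dipolar cycloaddition of a nitrile oxide to a thiocarbonyl group.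

Now count what has to change. Two bonds form, C9-S5 and O8-C2. S5-C2 drops to a single bond. C9-N3 is triple on the left and double on the right. The bromine stays on C9. The product has a new five-membered ring, and that ring shares one carbon with the four-membered ring. C2 is that shared atom, and it carries both O8 and S5.

You need two conventions for the numbers. Unless something else is named, barriers are counted from the complex of the two partners and given in electronic energy, in the gas phase, at B3LYP-D3(BJ)/def2-SVP. The bond orders are of Wiberg's kind, in the IAO basis.

Now follow the path from the reactant end, and keep your eye on S5 and C9, and on O8 and C2. 25% into the stretch of the path in which the bonds change, the electronic energy at B3LYP-D3(BJ)/def2-SVP in the gas phase stands at 9.1 kcal/mol above the complex of the two partners; C9-S5 is 2.43 Å long (bond order 0.25), O8-C2 is 2.62 Å long (0.15).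

Where does the transition state lie? The transition state lies at 27% of the stretch of the path in which the bonds change.

And how high is it? The calculation gives a barrier that comes to 9.2 kcal/mol above the complex of the two partners, in electronic energy at B3LYP-D3(BJ)/def2-SVP in the gas phase. Beside it stands a barrier that comes to 12.0 kcal/mol above the complex of the two partners, in electronic energy at ωB97M-V/def2-TZVP//B3LYP-D3(BJ)/def2-SVP in the gas phase.

Is this transition state early or late? Early or late is judged here by the bond orders: on average the two forming bonds have come 23% of their way at the transition state (early under 40%, late over 60%), which makes it early; the place on the way, in per cent of the stretch, is a second measure.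

Do C9-S5 and O8-C2 change together or one after the other? Along the path O8-C2 lags behind C9-S5. C9-S5 reaches half of its change at 42% of the stretch of the path in which the bonds change, and O8-C2 reaches half of its change at 59% of that stretch. Along the path the bonds change in one stage.

Go on down the path and look again at C9-S5 and O8-C2. 97% into the stretch of the path in which the bonds change, the electronic energy at B3LYP-D3(BJ)/def2-SVP in the gas phase stands at 27.4 kcal/mol below the complex of the two partners; C9-S5 is 1.81 Å long (bond order 1.01), O8-C2 is 1.57 Å long (0.85).

At 97% of that stretch the path is not yet at its end: the energy there lies 9.3 kcal/mol above the minimum at the product end of the path. The optimised minima give a reaction energy that comes to -36.7 kcal/mol between the minima at the two ends of the path, in electronic energy at B3LYP-D3(BJ)/def2-SVP in the gas phase. For steps of this kind the more reliable ωB97M-V/def2-TZVP puts the reaction energy about 10 kcal/mol lower than B3LYP-D3(BJ)/def2-SVP does, which would make it about -47 kcal/mol for this step.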